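Which bonds have to be made and broken in `N#CC[N+:7](=[CH2:3])[CH-:2][C:6]1=[C:1]([CH3:5])CCCC1>>N#CC[N:7]([CH3:3])/[CH:2]=[C:6]1/CCCC[C:1]1=[CH2:5]`, and between which named atoms?

As drawn, from left to right, this step is a [1,6] shift of hydrogen from a methyl group, cis to the dipole on the far carbon of the vinyl group, to the methylene end of a vinyl azomethine ylide, giving an N-methyl-1-aminodiene.

H5-C3 is the new bond and H5-C5 is the bond that breaks: H5 passes from C5 to C3.

What is the reactant? It is a neutral molecule with two formal charges, positive on N7 and negative on C2. N7 carries a cyanomethyl group and is double-bonded to C3, a methylene carbon. C2 bears one hydrogen and is bonded to C6. The ring of this molecule is a six-membered carbocycle. C6 and C1 are ring atoms joined by a double bond, and C1 carries C5, a methyl carbon with H5 among its three hydrogens.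

What is the product? It has no formal charges. C3 is now a methyl carbon on N7, with the former H5 as its third hydrogen, and N7-C3 drops to a single bond. C5 has become a methylene end on C1: C5-C1 rises to a double bond, and C1-C6 drops to a single bond. C6-C2 rises to a double bond, with N7 on C2 and the ring at C6.

One set of geometries, optimised at B3LYP-D3(BJ)/def2-SVP, serves both levels; each reaction energy is taken between the reactant and the product, each at its lowest located minimum; electronic energies in the gas phase are used throughout.

For this step the calculation gives a reaction energy of -27.9 kcal/mol at M06-2X/def2-TZVP and of -29.7 kcal/mol at ωB97M-V/def2-TZVP; that is a shift of -1.8 kcal/mol.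

Within the class, over 127 counted steps, shifts run from -2.6 kcal/mol to -1.0 kcal/mol in eight cases of ten, with a median of -1.7 kcal/mol; among those counted, this step lies inside that span.

As to a further step of the class, the class's rule gives that step's reaction energy at ωB97M-V/def2-TZVP as the one at M06-2X/def2-TZVP less 1.7 kcal/mol, give or take 0.9 kcal/mol (how far that span reaches from its median); it is the shift's spread that the margin measures: how near either level comes to the true value is another matter; in this class the margin exceeds half of the median shift (0.9 kcal/mol against 1.7 kcal/mol): eight of ten counted steps shift the same way, by anything from -2.6 kcal/mol to -1.0 kcal/mol, so the rule gives the direction rather than the size.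

Worked on this step, -27.9 kcal/mol less 1.7 kcal/mol makes -29.6 kcal/mol, against -29.7 kcal/mol at ωB97M-V/def2-TZVP, 0.1 kcal/mol away, inside the margin; without the median shift the two values lie 1.8 kcal/mol apart.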